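The forecaster saw the drawn structures, the bonds that change, the level, the medium and the question asked. Every number of the calculation stayed hidden from it, and this discussion keeps the two apart.

The reaction as drawn is `Clc1cccc(-c2ccc[c:1]([N+:7]#[C-:5])c2)c1>>Clc1cccc(-c2ccc[c:1]([C:5]#[N:7])c2)c1`. As drawn, from left to right, this step is a rearrangement of an isocyanide to a nitrile.

On the left side, N7 is bonded to the ring carbon C1 and to the terminal carbon C5, with a formal positive charge on N7 and a formal negative charge on C5. On the right side, C5 stands between C1 and N7, and neither atom carries a formal charge. The ring that holds C1 is a six-membered carbon ring, joined to a second six-membered carbon ring at the position meta to C1. That second ring carries a chlorine atom meta to the link between the rings. Two bonds are at stake: C1-C5 forms and C1-N7 breaks. The link between the rings and the chlorine atom stay as drawn on both sides of the arrow.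

The forecaster pictured a shift of C1 across the carbon-nitrogen unit through a bridged arrangement. The forecaster reasoned that the ring pi system should interact with this bridge, and that an aryl carbon should migrate somewhat better than an alkyl one. The forecaster judged the remote chlorine to have only a weak electronic influence. It expected a barrier typical of this rearrangement on an aryl group and somewhat lower than in simple alkyl cases. The forecaster pictured C1 over the midpoint of the carbon-nitrogen bond, so both distances should be close to one another. It expected C1-N7 to be slightly shorter than C1-C5. It concluded that the transition state should be central.

The energies come next. Energies are given in electronic energy at ωB97M-V/def2-TZVP//B3LYP-D3(BJ)/def2-SVP in the gas phase, unless something else is named, and a barrier is counted from the reactant at its lowest located minimum. For the overall change, the computed figure is a -19.6 kcal/mol reaction energy in electronic energy between the separate, relaxed molecules of the two sides at ωB97M-V/def2-TZVP//B3LYP-D3(BJ)/def2-SVP in the gas phase. For the step itself the calculation gives a barrier of 37.1 kcal/mol in electronic energy above the reactant at its lowest located minimum at ωB97M-V/def2-TZVP//B3LYP-D3(BJ)/def2-SVP in the gas phase. The blind forecast of 36.0 kcal/mol for the barrier in electronic energy above the reactant at its lowest located minimum at ωB97M-V/def2-TZVP//B3LYP-D3(BJ)/def2-SVP in the gas phase came out 1.1 kcal/mol too low, which counts as a hit.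

The geometry along the way is the next matter. The path has a single stage. The two ends of the path frame the change, with C1-N7 measuring 1.38 Å at the reactant end of the path on one side and C1-C5 measuring 1.44 Å at the product end of the path on the other. The optimised structure at the saddle point of the path comes next.

It shows C1-C5 measuring 1.64 Å at the transition state. The forecast of 1.85 Å for C1-C5 came out 0.21 Å too long. Turning to the bond that breaks, one finds C1-N7 measuring 1.78 Å. The forecast of 1.78 Å for C1-N7 came out exactly right, which counts as a hit.

Lengths alone leave open how far each bond has come, and the electrons give a second measure. The charges are IAO charges and the bond orders are of Wiberg's kind, in the IAO basis, at B3LYP-D3(BJ)/def2-SVP. The computed values are a bond order of 0.68 for C1-C5 at the transition state and a bond order of 0.45 for C1-N7. The ring carbon pairs 0.09 e on C1 at the reactant end of the path with 0.10 e on C1 at the transition state. The nitrogen atom pairs -0.10 e on N7 at the reactant end of the path with -0.17 e on N7 at the transition state. The terminal carbon pairs -0.07 e on C5 at the reactant end of the path with -0.06 e on C5 at the transition state.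

Progress along each bond can then be stated directly. C1-C5 stands at 62% of its change in bond order, and C1-N7 stands at 59% of its change in bond order. The two forming and breaking bonds have made 60% of their change in bond order on average, with a synchronicity of 0.98 at the transition state. As to the position along the path, the blind forecast that the transition state would be central does not hold: the transition state is late.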